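Let us start at the board with what the two paths share. Both begin from the same pair, the azide `COC[N:5]=[N+:6]=[N-:2]` and the alkene `COC[CH:1]=[C:9](C)C`. Along the chain of the azide, N5 carries the methoxymethyl group, N6 stands in the middle and N2 is the bare terminal nitrogen. In the alkene, C1 and C9 are the two ends of the double bond: C1 carries a hydrogen and a methoxymethyl group, C9 carries two methyl groups. Whichever way the partners meet, each nitrogen end takes one alkene carbon, two new bonds form, and a five-membered ring closes from N5, N6, N2, C1 and C9. On both routes C1-C9 drops to a single bond. N5-N6 drops to a single bond too.

The fork lies in which end meets which. On the methyl-bearing carbon at substituted nitrogen path, `COC[N:5]=[N+:6]=[N-:2].COC[CH:1]=[C:9](C)C>>COC[N:5]1[N:6]=[N:2][C@H:1](COC)[C:9]1(C)C`, N5-C9 and N2-C1 form: the carbon with the two methyl groups ends up on N5, the nitrogen with the methoxymethyl group. On the methyl-bearing carbon at terminal nitrogen path, `COC[N:5]=[N+:6]=[N-:2].COC[CH:1]=[C:9](C)C>>COC[N:5]1[N:6]=[N:2][C:9](C)(C)[C@H:1]1COC`, N5-C1 and N2-C9 form, and C9 ends up on N2.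

Three questions stand open. How long are the new bonds at each transition state? How high is each barrier? And what tells the two transition states apart?

Before we read the transition states, one convention: by bond order is meant the Wiberg bond order in the IAO basis, by charge the IAO charge, at B3LYP-D3(BJ)/def2-SVP.

We follow the methyl-bearing carbon at substituted nitrogen path to its saddle point, where the reacting atoms form a ring of five atoms. The optimised structure has N5-C9 at 2.21 Å and N2-C1 at 2.11 Å at the transition state of the methyl-bearing carbon at substituted nitrogen path. Which of the two new bonds is the short one? N2-C1 at the transition state of the methyl-bearing carbon at substituted nitrogen path, 2.11 Å, is shorter than N5-C9, 2.21 Å. At the nitrogen ends we find N5 with a charge of -0.26 e at the transition state of the methyl-bearing carbon at substituted nitrogen path and N2 with a charge of -0.18 e. At the carbons the calculation has C9 with a charge of 0.10 e and C1 with a charge of -0.17 e.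

Now the methyl-bearing carbon at terminal nitrogen path, again with a ring of five reacting atoms at its saddle point. Here we read N5-C1 at 2.17 Å and N2-C9 at 2.13 Å at the transition state of the methyl-bearing carbon at terminal nitrogen path. And which is the short one here? N2-C9 at the transition state of the methyl-bearing carbon at terminal nitrogen path, 2.13 Å, is shorter than N5-C1, 2.17 Å. At the nitrogen ends stand N5 with a charge of -0.24 e at the transition state of the methyl-bearing carbon at terminal nitrogen path and N2 with a charge of -0.19 e. At the carbons we have C1 with a charge of -0.11 e and C9 with a charge of 0.02 e.

That brings us to the height of each barrier. A word on the terms: energies are given in electronic energy at ωB97M-V/def2-TZVP//B3LYP-D3(BJ)/def2-SVP in the gas phase and a barrier is counted from the separated molecules, unless something else is named. In the calculation, going from the methyl-bearing carbon at substituted nitrogen path to the methyl-bearing carbon at terminal nitrogen path raises the barrier in electronic energy above the separated molecules at ωB97M-V/def2-TZVP//B3LYP-D3(BJ)/def2-SVP in the gas phase by 1.2 kcal/mol, from 19.9 kcal/mol to 21.1 kcal/mol. Setting the two side by side, the methyl-bearing carbon at substituted nitrogen path is favoured over the methyl-bearing carbon at terminal nitrogen path, of the paths computed.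

What sets the two transition states apart? We begin with their place along the way: the transition state is early in both paths. Next we look at N2, the terminal nitrogen that takes a new bond on both paths: the charge on N2 at the transition state of the methyl-bearing carbon at substituted nitrogen path, -0.18 e, and that at the transition state of the methyl-bearing carbon at terminal nitrogen path, -0.19 e, are about the same. And the two ring products, `COC[C@H]1N=NN(COC)C1(C)C` and `COC[C@H]1N(COC)N=NC1(C)C`, how do they compare? The reaction energy in electronic energy between the separate, relaxed molecules of the two sides at ωB97M-V/def2-TZVP//B3LYP-D3(BJ)/def2-SVP in the gas phase on the methyl-bearing carbon at substituted nitrogen path, -35.2 kcal/mol, and that on the methyl-bearing carbon at terminal nitrogen path, -34.8 kcal/mol, are about the same. One further comparison of the two barriers goes on the board: the barrier in electronic energy above the separated molecules at B3LYP-D3(BJ)/def2-SVP in the gas phase on the methyl-bearing carbon at substituted nitrogen path, 13.0 kcal/mol, and that on the methyl-bearing carbon at terminal nitrogen path, 13.2 kcal/mol, are about the same.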